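Look at the two molecules as drawn before you think of any energy. In `C[CH:7]=[N+:1]=[N-:3]` the carbon C7 bears a methyl group and a hydrogen, and it is joined to N1, which carries the formal positive charge; N3, at the end of the chain, carries the negative one. In `CC(=O)[C:5]#[CH:8]` the alkyne carbon C5 bears an acetyl group, while C8 has only a hydrogen. What has to happen to reach `CC(=O)[C:5]1=[CH:8][N:3]=[N:1][C@H:7]1C`? C7-C5 forms and N3-C8 forms, so a ring closes. Along the way C7-N1 drops to a single bond, and the triple bond between the alkyne carbons becomes a double bond. At the saddle point the reacting atoms form a ring of five atoms. The methyl group on C7 and the acetyl group on C5 end up on neighbouring ring atoms of the product.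

Now to the energies, and you need the convention for them: barriers are counted from the separated molecules; unless something else is named they are given in electronic energy, in the gas phase, at B3LYP-D3(BJ)/def2-SVP. The saddle point and the minima on both sides were optimised at B3LYP-D3(BJ)/def2-SVP, and every other level is a single point on those structures. How far does the barrier of this step differ when you change the level? What is the part of the dispersion term?

Take the dispersion term to begin with: at B3LYP-D3(BJ)/def2-SVP, in electronic energy, the D3(BJ) dispersion term lowers the barrier, counted from the separated molecules, by 6.5 kcal/mol. Then change the basis set as well: set against B3LYP-D3(BJ)/def2-SVP, B3LYP/6-31G(d)//B3LYP-D3(BJ)/def2-SVP raises the barrier, counted from the separated molecules, by 5.3 kcal/mol, both in electronic energy in the gas phase.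

And the barriers themselves? You can now set them side by side: on the geometries optimised at B3LYP-D3(BJ)/def2-SVP, the saddle point's and those of the minima on both sides, the barrier in electronic energy above the separated molecules in the gas phase comes to 5.2 kcal/mol at B3LYP-D3(BJ)/def2-SVP, 10.6 kcal/mol at B3LYP/6-31G(d) and 11.7 kcal/mol at B3LYP/def2-SVP.

What about the energy of the whole step? At the geometry's own level the cycloaddition has a reaction energy of -60.7 kcal/mol in electronic energy between the separate, relaxed molecules of the two sides at B3LYP-D3(BJ)/def2-SVP in the gas phase. The next single point yields a reaction energy of -58.0 kcal/mol in electronic energy between the separate, relaxed molecules of the two sides at B3LYP/6-31G(d)//B3LYP-D3(BJ)/def2-SVP in the gas phase. For the remaining level the result is a reaction energy of -54.3 kcal/mol in electronic energy between the separate, relaxed molecules of the two sides at B3LYP/def2-SVP//B3LYP-D3(BJ)/def2-SVP in the gas phase.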